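Given only the drawing `O=[C:3]([N:7]=[N+:5]=[N-:2])[C:1]1(C2CCC2)CC1>>[N:2]#[N:5].O=[C:3]=[N:7][C:1]1(C2CCC2)CC1`, the forecaster thought first of three bond changes that should be coupled. As drawn, from left to right, this step is a Curtius rearrangement.

In the reactant, C3 carries the oxygen and is bonded to both C1 and N7, and a chain of three nitrogens runs from N7 through N5 to N2. C1 belongs to a three-membered ring and also bears a cyclobutyl group. On the right of the arrow, N5 and N2 have left as dinitrogen, C1 is bonded to N7, and C3 has double bonds to the oxygen and to N7. C1-N7 forms, C1-C3 breaks and N7-N5 breaks, while C3-N7 rises to a double bond.

The forecaster reasoned that the height of the barrier should depend on how well C1 can carry partial positive character while it bridges C3 and N7. It expected a fully substituted carbon in a small ring to be a willing migrating group. The forecaster judged that the cyclobutyl group would add some further electron release. The forecaster argued that these effects should pull the barrier a little under that of a simple primary alkyl case, but it also reasoned that expelling dinitrogen would stay costly. From that balance it guessed a figure for the barrier.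

The forecaster reasoned that loss of dinitrogen should run somewhat ahead of the migration of C1. It expected N7-N5 to be stretched well beyond its normal length, and it expected C1-C3 to be elongated but still clearly interacting. The forecaster pictured the migrating bond as half broken and the new C1-N7 bond as only partly formed. It concluded that the transition state would be central, neither very early nor very late. It guessed a distance for each of the two breaking bonds on that footing.

The calculation takes up these questions one at a time. Energies are given in free energy (low modes after Grimme, 1 M) at ωB97X-D/def2-TZVP//B3LYP-D3(BJ)/def2-SVP in the gas phase, unless something else is named, and a barrier is counted from the reactant at its lowest located minimum. To reach the transition state the molecule has to pass a barrier of 32.2 kcal/mol in free energy (low modes after Grimme, 1 M) above the reactant at its lowest located minimum at ωB97X-D/def2-TZVP//B3LYP-D3(BJ)/def2-SVP in the gas phase. The blind forecast of 27.0 kcal/mol for the barrier in free energy (low modes after Grimme, 1 M) above the reactant at its lowest located minimum at ωB97X-D/def2-TZVP//B3LYP-D3(BJ)/def2-SVP in the gas phase lies 5.2 kcal/mol under the calculated value. The balance of the whole step is a -59.1 kcal/mol reaction energy in free energy (low modes after Grimme, 1 M) between the separate, relaxed molecules of the two sides at ωB97X-D/def2-TZVP//B3LYP-D3(BJ)/def2-SVP in the gas phase.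

For the migrating carbon the path shows C1-C3 at 1.49 Å at the reactant end of the path and then C1-C3 at 1.57 Å at the transition state. The forecast of 1.95 Å for C1-C3 is 0.38 Å longer than the calculated value. For the chain of nitrogens the corresponding pair is N7-N5 at 1.24 Å at the reactant end of the path and then N7-N5 at 1.78 Å at the transition state. The forecast of 1.75 Å for N7-N5 is 0.03 Å shorter than the calculated value and counts as a hit. The new bond to the migrating carbon comes with C1-N7 at 2.17 Å and then C1-N7 at 1.43 Å at the product end of the path.

Distances tell one part of the story, and the electrons in each bond tell another. By bond order is meant the Wiberg bond order in the IAO basis, by charge the IAO charge, at B3LYP-D3(BJ)/def2-SVP. The path passes through a C1-C3 bond order of 0.78 at the transition state, an N7-N5 bond order of 0.50 and a C1-N7 bond order of 0.16. The bond order of N7-N5 at the transition state, 0.50, is smaller than that of C1-C3, 0.78. The two bonds that change in order alone carry a C3-N7 bond order of 1.43 at the transition state and an N5-N2 bond order of 2.86.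

Counted as progress, N7-N5 stands at 66% of its change in bond order, while C1-C3 stands at 22% of its change in bond order and C1-N7 stands at 16% of its change in bond order. The three forming and breaking bonds have made 34% of their change in bond order on average, with a synchronicity of 0.55 at the transition state. The path runs in one stage. Along the path N7-N5 changes before C1-C3, and along the path N7-N5 changes before C1-N7. Along the path C1-C3 and C1-N7 change together. As to the position of the transition state on the path, the blind forecast that the transition state would be central does not hold: the saddle point is early.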